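`O=C[c:1]1nc[cH:6][n:8][n:3]1.CC(C)(c1ncco1)[C:4]#[CH:9]`

The bonds to watch are C1-C4, C6-C9, C1-N3 and N8-C6, in this reaction: `O=C[c:1]1nc[cH:6][n:8][n:3]1.CC(C)(c1ncco1)[C:4]#[CH:9]>>CC(C)(c1ncco1)[c:4]1[c:1](C=O)nc[cH:6][cH:9]1.[N:8]#[N:3]`. C1-C4 and C6-C9 form, and C1-N3 and N8-C6 break. The aldehyde group stays on C1, and C4 carries the carbon with the two methyl groups and the oxazole ring. N3 and N8 leave the ring as `N#N`, and the alkyne carbons C4 and C9 end up in the new pyridine ring of `CC(C)(c1ncco1)c1cccnc1C=O`.

A chemist planning this step wants one number for its height. How high is the climb to the saddle point? And when somebody quotes that height, which kind of energy is it, and counted from where?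

As drawn, from left to right, this step is a Diels-Alder reaction of a triazine or pyridazine with an alkyne in which dinitrogen leaves in the same kinetic step. From the saddle point the path followed at this level leads down to the aromatic ring and dinitrogen and passes the bicyclic adduct's geometry without stopping at a minimum.

One convention comes first: the level is ωB97M-V/def2-TZVP//B3LYP-D3(BJ)/def2-SVP in the gas phase, the energies are given in electronic energy and a barrier is counted from the separated molecules, unless something else is named. On that footing the two molecules face a barrier of 23.7 kcal/mol at ωB97M-V/def2-TZVP//B3LYP-D3(BJ)/def2-SVP in the gas phase, in electronic energy, above the separated molecules.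

Now the same saddle point goes through the other kinds of energy. Next along the line stands a barrier of 24.4 kcal/mol at ωB97M-V/def2-TZVP//B3LYP-D3(BJ)/def2-SVP in the gas phase, in electronic energy with zero-point energy, above the separated molecules. Then comes a barrier of 23.7 kcal/mol at ωB97M-V/def2-TZVP//B3LYP-D3(BJ)/def2-SVP in the gas phase, in enthalpy, above the separated molecules.

The activation term a chemist uses to judge the rate of a step is the gap between reactants and saddle point with heat and molecular motion counted in. Here the calculation has a barrier of 38.9 kcal/mol at ωB97M-V/def2-TZVP//B3LYP-D3(BJ)/def2-SVP in the gas phase, in free energy (harmonic, 1 atm), above the separated molecules. A separate treatment of the low modes brings a barrier of 39.2 kcal/mol at ωB97M-V/def2-TZVP//B3LYP-D3(BJ)/def2-SVP in the gas phase, in free energy (low modes after Grimme, 1 atm), above the separated molecules.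

The standard state is the remaining choice. With the harmonic treatment the figure is a barrier of 37.0 kcal/mol at ωB97M-V/def2-TZVP//B3LYP-D3(BJ)/def2-SVP in the gas phase, in free energy (harmonic, 1 M), above the separated molecules. With the low-mode treatment it is a barrier of 37.3 kcal/mol at ωB97M-V/def2-TZVP//B3LYP-D3(BJ)/def2-SVP in the gas phase, in free energy (low modes after Grimme, 1 M), above the separated molecules.

What about the starting point of the count? The reactant end of the path is a complex of the two partners, a minimum of its own. From there the step has a barrier of 29.4 kcal/mol at ωB97M-V/def2-TZVP//B3LYP-D3(BJ)/def2-SVP in the gas phase, in electronic energy, above the complex of the two partners. The free-energy figure from that minimum is a barrier of 31.2 kcal/mol at ωB97M-V/def2-TZVP//B3LYP-D3(BJ)/def2-SVP in the gas phase, in free energy (low modes after Grimme, 1 atm), above the complex of the two partners.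

How far apart do the two zeros lie? Counted from the complex of the two partners the barrier in electronic energy at B3LYP-D3(BJ)/def2-SVP in the gas phase is 8.4 kcal/mol higher than counted from the separated molecules. Keep basis-set superposition in mind: with a double-zeta basis, partners that sit close use each other's basis functions, so the complex and the saddle point both come out a few kcal/mol too low relative to the separated molecules.

What remains is where the step leads. The step delivers a -98.9 kcal/mol reaction energy at ωB97M-V/def2-TZVP//B3LYP-D3(BJ)/def2-SVP in the gas phase, in electronic energy, between the minima at the two ends of the path. The calculation also returns a -97.1 kcal/mol reaction energy at B3LYP-D3(BJ)/def2-SVP in the gas phase, in electronic energy, between the minima at the two ends of the path.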